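Begin at the reactant end of the path, with the two partners as drawn: `CC(=O)[CH:2]=[N+:8]=[N-:4].CC/[CH:5]=[N:3]/C>>CC[C@H:5]1[C@H:2](C(C)=O)[N:8]=[N:4][N:3]1C`. As drawn, from left to right, this step is a 1,3-dipolar cycloaddition of a diazo compound to an imine.

Look at the left-hand partner. C2 carries a hydrogen and an acetyl group and stands doubly bonded to N8; N8 is doubly bonded to N4, the terminal nitrogen, with the formal positive charge on N8 and the formal negative charge on N4. Now the right-hand partner. C5 carries a hydrogen and an ethyl group and stands doubly bonded to N3, and N3 carries a methyl group.

Compare the two sides of the arrow and you can list the work for yourself. Two bonds form, C2-C5 and N4-N3. C2-N8 drops to a single bond, and C5-N3 drops to a single bond. The new ring in the drawn product has five members: C5, C2, N8, N4 and N3. In that ring N8 and N4 stand doubly bonded, N3 is bonded to C5, N4 and its methyl group, and C2 and C5 each keep one hydrogen. The acetyl group stays on C2 and the ethyl group stays on C5.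

You need two conventions for the path. The level is B3LYP-D3(BJ)/def2-SVP in the gas phase, the energies are given in electronic energy and a barrier is counted from the complex of the two partners, unless something else is named. By bond order is meant the Wiberg bond order in the IAO basis, by charge the IAO charge.

Put your eye on the pair C2 and C5 and the pair N4 and N3. In the calculation, at 2% of the stretch of the path in which the bonds change, the electronic energy at B3LYP-D3(BJ)/def2-SVP in the gas phase is 13.9 kcal/mol above the complex of the two partners, with C2-C5 at 2.54 Å (bond order 0.07), N4-N3 at 2.49 Å (0.05).

Where does the transition state lie? 40% of the stretch of the path in which the bonds change lies before the transition state. And how far have the two forming bonds come there, taken as a pair? At the transition state the two forming bonds stand, on average, at 39% of their change in bond order; under 40% counts as early and over 60% as late, so it is early; the per cent of the stretch measures something else, the place on the way. How high is it? The calculation gives a barrier of 27.0 kcal/mol in electronic energy above the complex of the two partners at B3LYP-D3(BJ)/def2-SVP in the gas phase, and beside it stands a barrier of 28.5 kcal/mol in electronic energy above the complex of the two partners at ωB97M-V/def2-TZVP//B3LYP-D3(BJ)/def2-SVP in the gas phase. The path runs in one stage.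

Now cross the saddle point and return to C2-C5 and N4-N3, your two new bonds. Here the computed path shows that at 76% of the stretch of the path in which the bonds change, the electronic energy at B3LYP-D3(BJ)/def2-SVP in the gas phase is 7.3 kcal/mol above the complex of the two partners, with C2-C5 at 1.63 Å (bond order 0.91), N4-N3 at 1.70 Å (0.83). At 76% of that stretch the path is not yet at its end: the energy there lies 20.9 kcal/mol above the minimum at the product end of the path. The path as a whole carries a reaction energy of -13.6 kcal/mol in electronic energy between the minima at the two ends of the path at B3LYP-D3(BJ)/def2-SVP in the gas phase.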